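Question: which bonds have to be made and broken in `C[C:2]#[CH:7].c1cc([S:1][OH:8])ccn1>>C/[CH:2]=[CH:7]/[S@:1](c1ccncc1)=[O:8]`, and what are the molecules on each side?

C2-H8 and C7-S1 have to be made, and O8-H8 has to be broken.

The step drawn here, read from left to right, is a syn addition of a sulfenic acid to an alkyne over five centres, giving the vinyl sulfoxide.

On the left stand two molecules. `[CH:7]#[C:2]C` is propyne, a terminal alkyne in which C2 carries the methyl group and C7 carries a hydrogen atom. `[OH:8][S:1]c1ccncc1` is a sulfenic acid: a pyridine ring bears the sulfur atom S1 opposite its nitrogen atom, and S1 bears the hydroxyl group made up of O8 and H8. On the right stands one molecule, `C/[CH:2]=[CH:7]/[S@@:1](=[O:8])c1ccncc1`. The new carbon-hydrogen bond stands at the internal alkyne carbon, and the new carbon-sulfur bond stands at the terminal one. C2-C7, triple in propyne, is drawn double in the product. The sulfur-oxygen bond, single in the acid, is drawn double in the sulfoxide, and O8 carries no hydrogen atom there. S1 is drawn as a stereocentre with one definite configuration. Across the double bond of the product, the former H8 on C2 stands on the same side as S1 on C7, and the methyl group stands on the opposite side.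

In this class two molecules become one; a reaction energy here is the product side's energy less the reactant side's, taken between the separate, relaxed molecules of the two sides; everything here is at B3LYP-D3(BJ)/def2-SVP in the gas phase, the geometries and harmonic frequencies too; 298.15 K, every species an ideal gas at 1 atm. The electronic reaction energy of this step, -21.5 kcal/mol, becomes -7.6 kcal/mol in free energy: the correction amounts to +13.9 kcal/mol. The entropy term alone comes to +11.8 kcal/mol: the product is one molecule where two moved and turned freely, and that motion is now vibration; zero-point energy and thermal enthalpy make up the other +2.1 kcal/mol of the correction. Taking every class together, over 22,021 computed steps in which two molecules become one, none larger than 28 non-hydrogen atoms, the corrections centre on a median of +18.1 kcal/mol, with four in five between +16.1 kcal/mol and +19.7 kcal/mol; for a step whose class is not counted, that gives: electronic reaction energy plus 18.1 kcal/mol, margin 2.0 kcal/mol. The margin is too narrow for some kinds of joining, though, whose correction is only about 15 kcal/mol. Among 289 counted steps of this class the median correction is +15.2 kcal/mol; +14.0 kcal/mol to +16.5 kcal/mol holds four in five; this step's own correction lies under that range. The finer rule puts the reaction energy in free energy of a further step of the class at its electronic reaction energy plus 15.2 kcal/mol, margin 1.3 kcal/mol, that range's farthest reach from its median; a margin here is on the correction alone, not on the reaction energy's own accuracy. Worked on this step, the rule by the count of molecules gives -3.4 kcal/mol; computed: -7.6 kcal/mol; 4.2 kcal/mol apart, outside the count's margin of 2.0 kcal/mol. With the class's median instead, -21.5 kcal/mol plus 15.2 kcal/mol makes -6.3 kcal/mol, 1.3 kcal/mol away from the computed -7.6 kcal/mol, inside the class's margin of 1.3 kcal/mol; here the class's rule comes nearer; a step beyond the end of the class's range that lies nearer the median can still lie inside the class's margin, which is that range's longer side.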